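Five atoms make up the ring in which the bonds change, and the reaction that closes it is drawn as `CC(=O)[C:7]#[N+:3][O-:8].COC(=O)[C:1]#[N:4]>>COC(=O)[c:1]1[o:8][n:3][c:7](C(C)=O)[n:4]1`. On the left, C7 carries the acetyl group and is triply bonded to N3, and N3 carries O8; N3 bears the positive formal charge and O8 the negative one. In the second molecule, C1 carries the ester group and is triply bonded to N4. Two bonds must form, C7-N4 and O8-C1. The ring of the drawn product runs O8, N3, C7, N4, C1, and C7-N3 and N4-C1 are drawn there as double bonds.

As drawn, from left to right, this step is a 1,3-dipolar cycloaddition of a nitrile oxide to a cyano group.

How high is the barrier of this step? A sceptic asks at once what that question leaves open. Which kind of energy is meant, and where does the count begin? A height has no meaning until both are named. The convention comes now: the level is ωB97M-V/def2-TZVP//B3LYP-D3(BJ)/def2-SVP in the gas phase, the energies are given in electronic energy and a barrier is counted from the separated molecules, unless something else is named.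

On that footing the saddle point has a barrier of 11.2 kcal/mol at ωB97M-V/def2-TZVP//B3LYP-D3(BJ)/def2-SVP in the gas phase, in electronic energy, above the separated molecules. That is a bare electronic number, and the nuclei have yet to be heard. What do their vibrations contribute? Zero-point energy yields a barrier of 11.9 kcal/mol at ωB97M-V/def2-TZVP//B3LYP-D3(BJ)/def2-SVP in the gas phase, in electronic energy with zero-point energy, above the separated molecules. The next kind of energy, enthalpy, yields a barrier of 11.4 kcal/mol at ωB97M-V/def2-TZVP//B3LYP-D3(BJ)/def2-SVP in the gas phase, in enthalpy, above the separated molecules.

And free energy? The harmonic treatment brings a barrier of 24.4 kcal/mol at ωB97M-V/def2-TZVP//B3LYP-D3(BJ)/def2-SVP in the gas phase, in free energy (harmonic, 1 atm), above the separated molecules. Does the treatment of the low modes matter here? Handling them after Grimme brings a barrier of 25.3 kcal/mol at ωB97M-V/def2-TZVP//B3LYP-D3(BJ)/def2-SVP in the gas phase, in free energy (low modes after Grimme, 1 atm), above the separated molecules.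

One choice remains open in any free energy. The standard state of a free energy for dissolved molecules is the fixed concentration at which each species is taken to be present. What does that choice do to the two free-energy figures? The harmonic route now gives a barrier of 22.5 kcal/mol at ωB97M-V/def2-TZVP//B3LYP-D3(BJ)/def2-SVP in the gas phase, in free energy (harmonic, 1 M), above the separated molecules. The Grimme route gives a barrier of 23.4 kcal/mol at ωB97M-V/def2-TZVP//B3LYP-D3(BJ)/def2-SVP in the gas phase, in free energy (low modes after Grimme, 1 M), above the separated molecules.

Every figure so far starts from molecules that are apart. Yet the two partners also form a complex, and that minimum is a starting point of its own. Measured from there, the calculation has a barrier of 18.1 kcal/mol at ωB97M-V/def2-TZVP//B3LYP-D3(BJ)/def2-SVP in the gas phase, in electronic energy, above the complex of the two partners. What does free energy say from this zero? It stands as a barrier of 19.8 kcal/mol at ωB97M-V/def2-TZVP//B3LYP-D3(BJ)/def2-SVP in the gas phase, in free energy (low modes after Grimme, 1 atm), above the complex of the two partners.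

How far apart do the two zeros lie? Counted from the complex of the two partners the barrier in electronic energy at B3LYP-D3(BJ)/def2-SVP in the gas phase is 8.1 kcal/mol higher than counted from the separated molecules. One caution: in a basis of this size each partner borrows the other's basis functions once the two are close, which lowers the complex and the transition state by a few kcal/mol against the separated molecules (basis-set superposition).

Where does the step lead? The path has a -46.6 kcal/mol reaction energy at B3LYP-D3(BJ)/def2-SVP in the gas phase, in electronic energy, between the minima at the two ends of the path. The step closes with a -53.2 kcal/mol reaction energy at ωB97M-V/def2-TZVP//B3LYP-D3(BJ)/def2-SVP in the gas phase, in electronic energy, between the minima at the two ends of the path.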